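Two bonds have to be made in the step `COC(=O)[C:5](=[CH2:3])/[CH:8]=[CH:9]/COC/[CH:7]=[CH:6]/C>>COC(=O)[C:5]1=[CH:8][C@@H:9]2COC[C@H:7]2[C@H:6](C)[CH2:3]1`: C3-C6 and C9-C7. Each of C3-C5, C8-C9 and C6-C7 drops to a single bond, and C5-C8 rises to a double bond. As drawn, from left to right, this step is an intramolecular Diels-Alder reaction.

The structures show what each reacting carbon carries. C3 is a methylene end, C5 bears the ester group, and C6 bears the methyl group. A chain of methylene, oxygen and methylene links C9 to C7 in the reactant. The product as drawn has a six-membered carbon ring fused to a five-membered ring that contains the oxygen.

The saddle point and the minima on both sides were optimised at B3LYP-D3(BJ)/def2-SVP. The transition state is trans: the two rings meet at a reacting carbon-carbon bond, and the two atoms on its carbons that lie in neither ring are on opposite sides of that bond. How high is the barrier at the geometry's own level, and what do other levels return for this saddle point? What reaction energy goes with each of them?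

For what comes next, the level is B3LYP-D3(BJ)/def2-SVP in the gas phase and the energies are given in electronic energy, unless something else is named; a barrier is counted from the reactant at its lowest located minimum. The step has a barrier in electronic energy above the reactant at its lowest located minimum at B3LYP-D3(BJ)/def2-SVP in the gas phase that comes to 20.8 kcal/mol. A single point on the structures as optimised gives a barrier in electronic energy above the reactant at its lowest located minimum at B3LYP/6-31G(d)//B3LYP-D3(BJ)/def2-SVP in the gas phase that comes to 27.8 kcal/mol. A further single point gives a barrier in electronic energy above the reactant at its lowest located minimum at ωB97M-V/def2-TZVP//B3LYP-D3(BJ)/def2-SVP in the gas phase that comes to 25.0 kcal/mol.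

Now the reaction energies. The step comes with a reaction energy of -35.1 kcal/mol in electronic energy between the separate, relaxed molecules of the two sides at B3LYP-D3(BJ)/def2-SVP in the gas phase. The two single points return a reaction energy of -30.0 kcal/mol in electronic energy between the separate, relaxed molecules of the two sides at B3LYP/6-31G(d)//B3LYP-D3(BJ)/def2-SVP in the gas phase and a reaction energy of -39.3 kcal/mol in electronic energy between the separate, relaxed molecules of the two sides at ωB97M-V/def2-TZVP//B3LYP-D3(BJ)/def2-SVP in the gas phase.

How far does each single-point barrier stand from the one at the geometry's own level? In electronic energy in the gas phase, the change from B3LYP-D3(BJ)/def2-SVP to B3LYP/6-31G(d)//B3LYP-D3(BJ)/def2-SVP raises the barrier, counted from the reactant at its lowest located minimum, by 7.0 kcal/mol. Next, in electronic energy in the gas phase, the change from B3LYP-D3(BJ)/def2-SVP to ωB97M-V/def2-TZVP//B3LYP-D3(BJ)/def2-SVP raises the barrier, counted from the reactant at its lowest located minimum, by 4.2 kcal/mol.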